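What is the barrier of the step `O=c1o[cH:1][cH:8][cH:5][cH:4]1.CNC(=O)[CH:7]=[CH2:2]>>CNC(=O)[C@@H:7]1[C@@H:1]2OC(=O)[C@@H:4]([CH:5]=[CH:8]2)[CH2:2]1`, and how does its value depend on the kind of energy, the level and the medium?

In `O=c1[cH:4][cH:5][cH:8][cH:1]o1` the ring oxygen stands on C1 and the ring carbonyl carbon stands on C4. In `[CH2:2]=[CH:7]C(=O)NC` C7 carries the methylamide group and C2 is a methylene end. C4-C2 and C1-C7 form as new bonds, C5-C8 rises to a double bond, and C4-C5, C8-C1 and C2-C7 each drop to a single bond. As drawn, from left to right, this step is a Diels-Alder reaction of a 2-pyrone with an alkene.

From the structures one would expect the ring to pay a price for giving up its delocalization. The forecaster reasoned that the ring oxygen would push electron density onto C1 (a mistake, since it enriches C8 and the far end C4 instead) and that C7 would be the less electron-poor end of its double bond. From that mistaken premise about C1, it concluded that the match of polarities would be imperfect. The forecaster judged that the amide would be only a moderate activating group. It thought that the s-trans arrangement would add little stabilisation. For the energy of reaction, the forecaster reasoned that two new carbon-carbon single bonds in place of two pi bonds should release much energy. It expected the lost ring delocalization and the new bicyclic bridge to take part of that back.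

To put numbers on the step, energies are given in electronic energy at ωB97M-V/def2-TZVP//B3LYP-D3(BJ)/def2-SVP in the gas phase and a barrier is counted from the separated molecules, unless something else is named. The calculation finds a 17.8 kcal/mol barrier above the separated molecules, in electronic energy at ωB97M-V/def2-TZVP//B3LYP-D3(BJ)/def2-SVP in the gas phase. The blind forecast of 26.0 kcal/mol for the barrier in electronic energy above the separated molecules at ωB97M-V/def2-TZVP//B3LYP-D3(BJ)/def2-SVP in the gas phase proved 8.2 kcal/mol too high.

The kinds of energy come next, beginning with zero-point energy, where the step shows a 19.6 kcal/mol barrier above the separated molecules, in electronic energy with zero-point energy at ωB97M-V/def2-TZVP//B3LYP-D3(BJ)/def2-SVP in the gas phase. Enthalpy brings an 18.8 kcal/mol barrier above the separated molecules, in enthalpy at ωB97M-V/def2-TZVP//B3LYP-D3(BJ)/def2-SVP in the gas phase. With the low modes treated apart, free energy brings a 33.5 kcal/mol barrier above the separated molecules, in free energy (low modes after Grimme, 1 atm) at ωB97M-V/def2-TZVP//B3LYP-D3(BJ)/def2-SVP in the gas phase.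

The standard state of a free energy for dissolved molecules is the fixed reference concentration at which each species is counted. On that footing the low-mode treatment gives a 31.6 kcal/mol barrier above the separated molecules, in free energy (low modes after Grimme, 1 M) at ωB97M-V/def2-TZVP//B3LYP-D3(BJ)/def2-SVP in the gas phase.

The same geometries can then go to other levels. Side by side, the barrier in electronic energy above the separated molecules in the gas phase, always with the saddle point and the minima on both sides as optimised at B3LYP-D3(BJ)/def2-SVP, comes to 13.5 kcal/mol at B3LYP-D3(BJ)/def2-SVP, 15.3 kcal/mol at M06-2X/6-311+G(d,p), 13.7 kcal/mol at M06-2X/6-31G(d), 17.2 kcal/mol at M06-2X/def2-TZVP and 17.8 kcal/mol at ωB97M-V/def2-TZVP.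

Solvent comes last. At B3LYP-D3(BJ)/def2-SVP, in electronic energy, the SMD (solvation model based on density) continuum model of acetonitrile in place of the gas phase raises the barrier, counted from the separated molecules, by 2.2 kcal/mol. The other solvent enters next. At B3LYP-D3(BJ)/def2-SVP, in electronic energy, the SMD (solvation model based on density) continuum model of toluene in place of the gas phase raises the barrier, counted from the separated molecules, by 1.1 kcal/mol.

The step ends in the bicyclic product `CNC(=O)[C@H]1C[C@@H]2C=C[C@H]1OC2=O`. The path has a -23.3 kcal/mol reaction energy between the minima at the two ends of the path, in electronic energy at ωB97M-V/def2-TZVP//B3LYP-D3(BJ)/def2-SVP in the gas phase. The blind forecast of -21.0 kcal/mol for the reaction energy in electronic energy between the separate, relaxed molecules of the two sides at ωB97M-V/def2-TZVP//B3LYP-D3(BJ)/def2-SVP in the gas phase proved 9.8 kcal/mol too high.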